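Come to the board with me and look at this step: `[CH:3]#[CH:9].CN(O)[NH:7][NH2:4]>>[CH2:3]=[CH2:9].[H]/[N:4]=[N:7]\N(C)O`. The forecaster thought of a concerted move in which two hydrogens cross through a cycle of six atoms. Partner A is `CN(O)[NH:7][NH2:4]`, which bears N4, H7, H4 and N7, and partner B is `[CH:3]#[CH:9]`, which bears C3 and C9.

Read the drawing with me. N4 is the terminal nitrogen and carries H4. Its neighbour N7 carries H7 and is joined to the nitrogen with the methyl and hydroxyl groups. C9-H7 and C3-H4 form, N7-H7 and N4-H4 break, N7-N4 rises to a double bond, and the triple bond between C3 and C9 becomes a double bond.

What would such a move cost? The forecaster reasoned that the nitrogen pair ends at a double bond, so the driving force should be limited. It expected a barrier above those of hydrogen transfers that end in dinitrogen. The forecaster assumed that the nitrogen with the methyl and hydroxyl groups would ease that barrier slightly by lowering the product. And the saddle point? A limited driving force should give a central transition state with both bonds to nitrogen clearly stretched. The forecaster reasoned that N7 is the more substituted nitrogen, so N7-H7 should be stretched further than N4-H4.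

Now for the calculation and its convention: barriers are counted from the separated molecules; unless something else is named they are given in electronic energy, in the gas phase, at ωB97M-V/def2-TZVP//B3LYP-D3(BJ)/def2-SVP. The step as a whole carries a reaction energy in electronic energy between the separate, relaxed molecules of the two sides at ωB97M-V/def2-TZVP//B3LYP-D3(BJ)/def2-SVP in the gas phase that comes to -26.5 kcal/mol. How high is the pass between the two sides? The calculation arrives at a 46.5 kcal/mol barrier in electronic energy above the separated molecules at ωB97M-V/def2-TZVP//B3LYP-D3(BJ)/def2-SVP in the gas phase. The blind forecast of 36.0 kcal/mol for the barrier in electronic energy above the separated molecules at ωB97M-V/def2-TZVP//B3LYP-D3(BJ)/def2-SVP in the gas phase came out 10.5 kcal/mol too low.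

Follow the hydrogen on N7 next. The path opens with N7-H7 measuring 1.02 Å at the reactant end of the path and arrives at N7-H7 measuring 1.20 Å at the transition state. The forecast of 1.38 Å for N7-H7 came out 0.18 Å too long.

Then take the hydrogen on N4. You start from N4-H4 measuring 1.03 Å at the reactant end of the path and reach N4-H4 measuring 1.23 Å at the transition state. The forecast of 1.34 Å for N4-H4 came out 0.11 Å too long.

What do you see at the carbon ends of these transfers? The optimised saddle point has C9-H7 measuring 1.44 Å and C3-H4 measuring 1.41 Å. Those bonds finish with C9-H7 measuring 1.09 Å at the product end of the path and C3-H4 measuring 1.09 Å.

Lengths tell you part of the story, so turn to the electrons. The charges are IAO charges and the bond orders are of Wiberg's kind, in the IAO basis, at B3LYP-D3(BJ)/def2-SVP. On the nitrogen side, the bond order of N7-H7 at the transition state, 0.57, and that of N4-H4, 0.54, are about the same. On the carbon side, the bond order of C9-H7 at the transition state, 0.34, and that of C3-H4, 0.38, are about the same. The two heavy-atom bonds in the ring stand at N7-N4 with a bond order of 1.30 at the transition state and C9-C3 with a bond order of 2.37. And the charge? Partner A has given up 0.17 e of charge at the transition state, and partner B has taken up 0.17 e of charge at the transition state.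

How far has each bond come? N7-H7 has made 37% of its change in bond order at the transition state, and N4-H4 has made 41% of its change in bond order. Likewise, C9-H7 has made 36% of its change in bond order, and C3-H4 has made 41% of its change in bond order. Along the path N4-H4 and N7-H7 change together, and along the path C3-H4 and C9-H7 change together. On average the four forming and breaking bonds stand at 39% of their change in bond order at the transition state. The saddle point carries a synchronicity of 0.96 at the transition state. The path has a single stage.

Last comes the position of the saddle point along that path. The blind forecast that the transition state would be central does not hold: the saddle point is early.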